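`CC(C)(C)[N:9]=[N+:6]=[N-:3].C[C:1]1=[CH:4]C1`

Two bonds have to be made in this step: N9-C1 forms and N3-C4 forms, and as drawn none is broken. The partners are the azide `CC(C)(C)N=[N+]=[N-]`, written with labels as `CC(C)(C)[N:9]=[N+:6]=[N-:3]`, and the three-membered cyclic alkene `CC1=CC1`, written with labels as `C[C:1]1=[CH:4]C1`. N9 is the azide nitrogen that bears the tert-butyl group, N6 is the central nitrogen with the formal positive charge, and N3 is the terminal nitrogen with the formal negative charge. In the alkene, C1 bears the methyl group and C4 bears a hydrogen. The tert-butyl-bearing nitrogen is therefore joined to the methyl-bearing carbon, and the terminal nitrogen to the other alkene carbon.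

The drawn structures show what else changes. N9-N6 drops to a single bond, and C1-C4 drops to a single bond, while the formal charges on N6 and N3 vanish. The product `CC(C)(C)[N:9]1[N:6]=[N:3][C@@H:4]2C[C@@:1]21C` is bicyclic, with the carbon ring kept and a new nitrogen-containing ring sharing the C1-C4 edge with it. At the saddle point the reacting atoms N9, N6, N3, C4 and C1 form a ring of five atoms.

The saddle point and the minima on both sides were optimised at B3LYP-D3(BJ)/def2-SVP in the gas phase; every other level treated below is a single point on those geometries. What remains open is a matter of numbers. How high is the barrier at each level? How much energy does the ring closure release at each level? By how much does each single-point level differ from the geometry's own?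

A convention comes ahead of any energy: barriers are counted from the separated molecules; unless something else is named they are given in electronic energy, in the gas phase, at B3LYP-D3(BJ)/def2-SVP. For the geometry's own level the result is a barrier in electronic energy above the separated molecules at B3LYP-D3(BJ)/def2-SVP in the gas phase that comes to 10.3 kcal/mol. The change of density functional with the basis set kept gives a barrier in electronic energy above the separated molecules at PBE0-D3(BJ)/def2-SVP//B3LYP-D3(BJ)/def2-SVP in the gas phase that comes to 10.5 kcal/mol. The same pair of reactants then shows a barrier in electronic energy above the separated molecules at PBE0-D3(BJ)/def2-TZVP//B3LYP-D3(BJ)/def2-SVP in the gas phase that comes to 13.6 kcal/mol. The fourth treatment yields a barrier in electronic energy above the separated molecules at ωB97X-D/def2-SVP//B3LYP-D3(BJ)/def2-SVP in the gas phase that comes to 13.9 kcal/mol.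

The reaction energies are taken in the same order. The calculation finds a reaction energy of -48.1 kcal/mol in electronic energy between the separate, relaxed molecules of the two sides at B3LYP-D3(BJ)/def2-SVP in the gas phase. Next comes a reaction energy of -56.0 kcal/mol in electronic energy between the separate, relaxed molecules of the two sides at PBE0-D3(BJ)/def2-SVP//B3LYP-D3(BJ)/def2-SVP in the gas phase. After it stands a reaction energy of -50.6 kcal/mol in electronic energy between the separate, relaxed molecules of the two sides at PBE0-D3(BJ)/def2-TZVP//B3LYP-D3(BJ)/def2-SVP in the gas phase. The series closes with a reaction energy of -55.8 kcal/mol in electronic energy between the separate, relaxed molecules of the two sides at ωB97X-D/def2-SVP//B3LYP-D3(BJ)/def2-SVP in the gas phase.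

There remain the shifts of the barrier. Set against B3LYP-D3(BJ)/def2-SVP, PBE0-D3(BJ)/def2-SVP//B3LYP-D3(BJ)/def2-SVP moves the barrier, counted from the separated molecules, by 0.2 kcal/mol, which counts as about the same, both in electronic energy in the gas phase. Set against B3LYP-D3(BJ)/def2-SVP, PBE0-D3(BJ)/def2-TZVP//B3LYP-D3(BJ)/def2-SVP raises the barrier, counted from the separated molecules, by 3.3 kcal/mol, both in electronic energy in the gas phase. Set against B3LYP-D3(BJ)/def2-SVP, ωB97X-D/def2-SVP//B3LYP-D3(BJ)/def2-SVP raises the barrier, counted from the separated molecules, by 3.6 kcal/mol, both in electronic energy in the gas phase.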